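A: What barrier stands between the anionic oxygen of this substrate and the bromoethane? Here is the step as drawn: `c1ccc([C@]2(c3ccccc3NC2=O)c2ccccc2)[c:2](c1)[O-:5].C[CH2:8][Br:4]>>[CH2:8]([O:5][c:2]1ccccc1[C@@]1(c2ccccc2)c2c(cccc2)NC1=O)C.[Br-:4]`

B: Read the drawing for me. Which bonds change?

A: O5-C8 forms and C8-Br4 breaks. O5 bears the negative charge and sits on C2, a carbon of an aromatic ring. C8 is a methylene carbon that bears a methyl group and Br4.

B: What name does the step go under?

A: The step is a displacement of halide from an alkyl halide by an aryloxide.

B: What stands close to O5?

A: The ring carbon beside C2 bears a quaternary carbon. That quaternary carbon carries a phenyl group and belongs to a five-membered ring with an amide group. In the product that ring and that phenyl group are drawn unchanged, and the oxygen now carries an ethyl group.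

B: Then the questions are plain. How long are the two changing bonds at the transition state, how far has each changed, which partner gives up charge, and what does the step cost?

A: Take the lengths. The transition state has 2.07 Å for O5-C8 and 2.44 Å for C8-Br4 at the transition state. For comparison, the calculation finds C8-Br4 of length 1.98 Å at the path's start and O5-C8 at 1.44 Å at the product end.

B: And the bond orders?

A: To be clear, the charges and the Wiberg bond orders are from GFN2-xTB. The computed saddle point has a bond order of 0.32 for O5-C8 at the saddle point and a bond order of 0.52 for C8-Br4.

B: C2-O5 is drawn single on both sides. What number does it carry?

A: The same structure has a bond order of 1.30 for C2-O5.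

B: Which way does the charge go between the partners?

A: On charge, the substrate has given up charge at the transition state, and the bromoethane has taken up charge at the transition state.

B: Now the opening question. How high is it?

A: For the energies, barriers start from the isolated molecules, in gas-phase free energy (Grimme's treatment of low modes, 298 K, 1 atm), save where noted. The neural network potential OrbMol v2 supplied both geometries and energies. The calculation puts the step at a 14.9 kcal/mol barrier. The barrier is that of a single starting conformer.

B: And what separates the two sides of the drawing?

A: They stand apart by a reaction energy of -9.5 kcal/mol between the separate, relaxed molecules of both sides. The potential stands in for ωB97M-V with def2-TZVPD.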